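`C[C:7](=O)[O:8]/[CH:2]=[N:3]/c1ccc(Cl)cc1>>C[C:7](=O)[N:3](c1ccc(Cl)cc1)[CH:2]=[O:8]`

`CC(C)/[N:3]=[CH:2]/[O:8][C:7](C)=O>>CC(C)[N:3]([C:7](C)=O)[CH:2]=[O:8]`

The two reactions shown share their class: either one, taken from left to right as drawn, is a Mumm rearrangement.

The two structures differ at one place: the group on N3 is a 4-chlorophenyl ring in the 4-chlorophenyl member and an isopropyl group in the isopropyl member. On the left-hand side of each reaction stands a single molecule, in which an acetyl group, with C7 as its carbonyl carbon, is bonded through O8 to C2, a carbon that bears one hydrogen and a double bond to N3. The right-hand side again holds a single molecule, in which N3 carries three carbon substituents: the acetyl group at C7, a formyl group made up of C2 and O8, and the varied group. For both members the same changes separate the two sides. The N3-C7 bond is new on the right-hand side, and the O8-C7 bond is gone. C2-O8 rises to a double bond, and C2-N3 drops to a single bond. On both sides the varied group sits directly on N3, an atom whose bonds change, joined through a ring carbon in the 4-chlorophenyl member and through the central carbon of the isopropyl group in the isopropyl member. The chlorine atom lies further off, on the ring carbon opposite that point of attachment.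

Reactants and products keep the structures optimised at B3LYP-D3(BJ)/def2-SVP, where their harmonic frequencies are computed as well; lower means more negative or less positive, and a lower member is named only where the two differ by more than 1.0 kcal/mol; the reaction energies compared come from the single level B3LYP-D3(BJ)/def2-SVP, for the gas phase; right-hand side less left-hand side, taken between the reactant and the product, each at its lowest located minimum: that is either member's reaction energy; the conditions behind a free energy are an ideal gas at 1 atm for each molecule, and 298.15 K.

In electronic energy the reaction energy of the 4-chlorophenyl member is -13.3 kcal/mol and that of the isopropyl member -16.6 kcal/mol, so that the isopropyl member lies 3.3 kcal/mol lower.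

In free energy the 4-chlorophenyl member shows a reaction energy of -12.8 kcal/mol, the isopropyl member one of -14.5 kcal/mol; the difference comes to 1.7 kcal/mol, and the lower value belongs to the isopropyl member.

Subtracting the 4-chlorophenyl member's reaction energy from the isopropyl member's gives the energy of a formal exchange: the isopropyl member's reaction forwards, the 4-chlorophenyl member's backwards.

The step from electronic energy to free energy changes the reaction energy of the 4-chlorophenyl member by +0.5 kcal/mol and that of the isopropyl member by +2.1 kcal/mol; the difference between the two changes by 1.6 kcal/mol, from -3.3 kcal/mol to -1.7 kcal/mol.

In this class, where 136 pairs of 109 reactions are counted, signs aside, the median is 1.6 kcal/mol for a reaction energy's shift and 0.6 kcal/mol for a difference's change, and 1.0 kcal/mol bounds the change in eight pairs out of ten; ranking is possible in electronic energy for 96 pairs: in free energy the ranking comes out the same in 91, opposite in none, too close to call in 5; this pair was itself counted.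

Given a further pair from this class, take the difference in free energy to be its value in electronic energy: within 1.0 kcal/mol of that value eight times out of ten; the ranking is kept in 91 of 96 ranked pairs; single reaction energies are shifted at least twice as much, 1.6 kcal/mol against 0.6 kcal/mol in the median; the accuracy of the harmonic treatment is not what these counts test.

This pair's own difference changes by 1.6 kcal/mol between the two settings, outside the rule's 1.0 kcal/mol; in electronic energy as in free energy, the lower reaction energy belongs to the isopropyl member.

How often such an estimate holds was counted on some computed cases of the class; for further cases it may hold less often.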